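The bonds to make and to break can be read straight off the drawing: `CC(C)[C:4]#[N+:5][O-:1].CO[C:2](C)=[CH2:8]>>CO[C@@:2]1(C)[C:4](C(C)C)=[N:5][O:1][CH2:8]1`. The step drawn here, read from left to right, is a 1,3-dipolar cycloaddition of a nitrile oxide to an alkene.

Two molecules stand on the left. One is the nitrile oxide, a chain of C4, N5 and O1, with a triple bond between C4 and N5, a formal plus charge on N5 and a formal minus charge on O1. C4 carries an isopropyl group. The other is the alkene, with a double bond between C2 and C8. C2 carries a methoxy group and a methyl group, and C8 is a methylene end with two hydrogens. Two bonds have to be made: C4-C2 forms between the nitrile oxide carbon and the substituted alkene carbon, and O1-C8 forms between the oxygen and the methylene end. No bond is drawn as breaking outright, but C2-C8 drops to a single bond. C4-N5 is drawn as a double bond on the product side. One neutral molecule stands on the right, a five-membered ring of O1, N5, C4, C2 and C8. In it, C2 holds four different groups and is drawn with one defined configuration.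

The comparison is of electronic energies in the gas phase; one set of geometries, optimised at B3LYP-D3(BJ)/def2-SVP, serves both levels; each reaction energy is taken between the separate, relaxed molecules of the two sides. From B3LYP/def2-SVP to B3LYP-D3(BJ)/def2-SVP this step's reaction energy goes from -26.8 kcal/mol to -35.7 kcal/mol; that is a shift of -8.9 kcal/mol. Over 1,539 counted steps of this class, the shift has its median at -7.3 kcal/mol; -8.8 kcal/mol to -5.9 kcal/mol holds eight of ten; this step is among those counted and lies under that span. As to a further step of the class, take 7.3 kcal/mol off the value at B3LYP/def2-SVP, and the result estimates that step's reaction energy at B3LYP-D3(BJ)/def2-SVP; 1.5 kcal/mol is the margin, that span's farthest reach from its median; the margin tells how well the one level can stand in for the other in this class, not how accurate either is. On this step: -26.8 kcal/mol less 7.3 kcal/mol gives -34.1 kcal/mol, against -35.7 kcal/mol at B3LYP-D3(BJ)/def2-SVP, 1.6 kcal/mol away, outside the margin.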